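Looking at `C[S:4]Cc1ccco1.C=C[CH2:9][Cl:6]>>C=C[CH2:9][S@@+:4](C)Cc1ccco1.[Cl-:6]`, the forecaster reasoned that the sulfur S4 should attack the allylic carbon C9 from the side opposite Cl6. As drawn, from left to right, this step is a bimolecular alkylation of a sulfide by an alkyl halide to a sulfonium salt. Partner A is `C[S:4]Cc1ccco1`, which bears S4, and partner B is `C=C[CH2:9][Cl:6]`, which bears Cl6 and C9.

In partner A, S4 carries a methyl group and a methylene group. That methylene leads to a furan ring, which has five ring atoms, one of them oxygen. In partner B, C9 is a methylene joined to a vinyl group and to Cl6. Two bonds change: S4-C9 forms and C9-Cl6 breaks. The methyl group and the furan-bearing methylene stay on sulfur, so the product has three carbon groups on S4. Partner B keeps its double bond, and the furan ring stands as drawn on both sides. Both partners are neutral as drawn, and the products are a sulfonium cation and a chloride anion.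

From those neutral partners, the forecaster reasoned that the transition state would develop separated charge, positive on sulfur and negative on the leaving chlorine. A polar surrounding should ease that separation and should bring the barrier down, but the forecaster argued that the charge would still keep the barrier above those of anions attacking neutral molecules. The forecaster expected the substrate to help considerably. The double bond next to C9 should conjugate with the p orbital developing at that carbon, and chloride should be a good leaving group. The forecaster pictured C9 as unusually receptive. The forecaster judged the sulfide reasonably good at attacking a soft carbon. The ring oxygen of the furfuryl group was thought to take slightly from the availability of sulfur. The forecaster assumed that the ion pair on the product side would lie near level with the reactants or slightly above them. From that the forecaster inferred a central transition state, with both partial bonds stretched to comparable degrees. It concluded with one length for each partial bond and one figure for the barrier.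

The calculation takes up the same questions, beginning with the path itself. The path runs in one stage.

What happens to the bond being lost? The optimised structures have C9-Cl6 measuring 1.85 Å at the reactant end of the path and C9-Cl6 measuring 2.47 Å at the transition state. The forecast of 2.35 Å for C9-Cl6 was 0.12 Å too short, which counts as a hit.

For the new bond, the sulfonium product has S4-C9 measuring 1.84 Å at the product end of the path, while the saddle point region has S4-C9 measuring 2.60 Å at the transition state. The forecast of 2.40 Å for S4-C9 was 0.20 Å too short.

How far have the two bonds come in terms of bonding? Charges are IAO charges and bond orders are Wiberg bond orders in the IAO basis, at B3LYP-D3(BJ)/ma-def2-SVP (with p functions on hydrogen). The optimised structure shows S4-C9 with a bond order of 0.31 at the transition state and C9-Cl6 with a bond order of 0.36. S4-C9 has covered 32% of the way to its product bond order, and C9-Cl6 has covered 61% of the way to its product bond order. On average the two forming and breaking bonds stand at 47% of their change in bond order, with a synchronicity of 0.69 at the transition state. The blind forecast that the transition state would be central holds: this is a central transition state.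

Where does the charge sit? The calculation has S4 with a charge of 0.04 e at the reactant end of the path and Cl6 with a charge of -0.19 e. The same two atoms then show S4 with a charge of 0.23 e at the transition state and Cl6 with a charge of -0.69 e. Counted by whole molecules, partner A has given up 0.29 e of charge at the transition state, and partner B has taken up 0.29 e of charge at the transition state.

The energies come now, and for them the level is ωB97X-D/def2-TZVP//B3LYP-D3(BJ)/ma-def2-SVP (with p functions on hydrogen) in a conductor-like polarizable continuum model of acetonitrile and the energies are given in electronic energy, unless something else is named; a barrier is counted from the separated molecules; the geometries were optimised in that medium too. The orbitals of the two partners offer a plain comparison: the gap from the HOMO of partner A to the LUMO of partner B at B3LYP-D3(BJ)/ma-def2-SVP (with p functions on hydrogen), 5.3 eV, is smaller than the gap from the HOMO of partner B to the LUMO of partner A at B3LYP-D3(BJ)/ma-def2-SVP (with p functions on hydrogen), 7.1 eV.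

What does it cost to bring each partner into its saddle-point shape? The electronic distortion energy of partner A at B3LYP-D3(BJ)/ma-def2-SVP (with p functions on hydrogen) in a conductor-like polarizable continuum model of acetonitrile, 0.9 kcal/mol, is smaller than that of partner B, 17.9 kcal/mol. The two distorted partners then meet with an electronic interaction energy of -10.7 kcal/mol between the two distorted partners at the transition state at B3LYP-D3(BJ)/ma-def2-SVP (with p functions on hydrogen) in a conductor-like polarizable continuum model of acetonitrile.

Across the whole step, the calculation arrives at a reaction energy of -2.2 kcal/mol in electronic energy between the separate, relaxed molecules of the two sides at ωB97X-D/def2-TZVP//B3LYP-D3(BJ)/ma-def2-SVP (with p functions on hydrogen) in a conductor-like polarizable continuum model of acetonitrile.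

Last, how high is the climb? On the geometries optimised at B3LYP-D3(BJ)/ma-def2-SVP (with p functions on hydrogen), the saddle point's and those of the minima on both sides, the barrier in electronic energy above the separated molecules in a conductor-like polarizable continuum model of acetonitrile comes to 8.2 kcal/mol at B3LYP-D3(BJ)/ma-def2-SVP (with p functions on hydrogen), 11.4 kcal/mol at B3LYP-D3(BJ)/def2-TZVP, 20.5 kcal/mol at M06-2X/def2-TZVP, 16.0 kcal/mol at PBE0-D3(BJ)/def2-TZVP and 19.4 kcal/mol at ωB97X-D/def2-TZVP. The blind forecast of 22.0 kcal/mol for the barrier in electronic energy above the separated molecules at ωB97X-D/def2-TZVP//B3LYP-D3(BJ)/ma-def2-SVP (with p functions on hydrogen) in a conductor-like polarizable continuum model of acetonitrile was 2.6 kcal/mol too high.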